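One reactant, two ways on. I write it with the labels of channel 1: `C=[C:3]1C[CH:5]1[C:6](N)=[O:1]`. A three-membered carbon ring carries an exocyclic methylene group on C3. The ring carbon C5 carries a primary amide, whose carbonyl carbon is C6. The same molecule with the labels of channel 2 is `C=[C:3]1C[CH:5]1[C:6](=O)[NH2:7]`.

What differs between the channels? I read it off the products. Channel 1 gives `C=[C:3]1C[CH:5]=[C:6](N)[O:1]1`. The amide oxygen O1 is bonded to C3 there, so C3-O1 forms. The ring bond C3-C5 breaks. C6-C5 rises to a double bond, and C6-O1 drops to a single bond. The product is a five-membered ring with the oxygen in it, and the amino group stays on C6.

Channel 2 gives `C=[C:3]([NH2:7])C[CH:5]=[C:6]=O`. Here the nitrogen N7 is the atom that ends up on C3, so C3-N7 forms. The same ring bond, written C5-C3 in this channel, breaks. The amide bond C6-N7 breaks too. C5-C6 rises to a double bond. The product is an open chain; C6 holds two double bonds, one to C5 and one to oxygen.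

So both channels open the small ring at the same bond. Both put a heteroatom of the amide on C3. In both, the reacting atoms form a ring of four atoms at the transition state. The difference is which heteroatom goes to C3, and whether the amide bond to nitrogen is kept.

My questions. How far has each changing bond come at each saddle point? How evenly do the bonds change? How high is each barrier?

I need a measure for the bonds: the bond orders are of Wiberg's kind, in the IAO basis, at B3LYP-D3(BJ)/def2-SVP on the data set's geometries.

Channel 1 now. For the new bond, C3-O1 stands at 25% of its change in bond order at the transition state of channel 1. For the ring bond, C3-C5 stands at 59% of its change in bond order. Setting the two side by side, C3-C5 is further along than C3-O1 at the transition state of channel 1. As a summary, on average the two forming and breaking bonds stand at 42% of their change in bond order at the transition state of channel 1.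

Channel 2 next. For the new bond to nitrogen, C3-N7 stands at 34% of its change in bond order at the transition state of channel 2. For the ring bond, C5-C3 stands at 56% of its change in bond order. For the amide bond, C6-N7 stands at 34% of its change in bond order. Over all three, on average the three forming and breaking bonds stand at 42% of their change in bond order.

Where do the two saddle points stand between reactant and product? The bond orders say that the transition state is central in both channels.

How evenly do the bonds change in each? In the calculation, the synchronicity at the transition state of channel 2, 0.83, is larger than that at the transition state of channel 1, 0.59.

Now I need energies, and a convention for them: what follows is electronic energy at B3LYP-D3/TZVP in the gas phase wherever nothing else is named, with each barrier counted from the reactant as the data set optimised it on its own. The energies are the RGD1 data set's own, at B3LYP-D3/TZVP; the set assigned each saddle point to its reaction with a trained classifier and reports no path followed from any of them at a DFT level; bond orders and charges are ours, at B3LYP-D3(BJ)/def2-SVP on the data set's geometries.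

I take the two sides of each reaction before the barriers. The five-membered ring and the open chain are isomers of the same reactant, and the reaction energy in electronic energy at B3LYP-D3/TZVP in the gas phase (between the molecules of the two sides, each as the data set optimised it on its own) on channel 1, -2.5 kcal/mol, is lower than that on channel 2, 0.3 kcal/mol.

Then the barriers from the common reactant. The computed result is that from channel 1 to channel 2 the barrier in electronic energy at B3LYP-D3/TZVP in the gas phase (above the reactant as the data set optimised it on its own) goes up by 8.5 kcal/mol, from 53.6 kcal/mol to 62.1 kcal/mol.

The verdict of the calculation: channel 1 has the lower barrier of the two channels told here.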